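I make molecules, so I start with the drawing: `FC(F)(F)S[C:9]([O:5][CH2:6][CH:3]=[CH2:1])=[S:2]>>FC(F)(F)S[C:9](=[O:5])[S:2][CH2:1][CH:3]=[CH2:6]`. C9 carries three groups: S2 by a double bond, O5 by a single bond, and a sulfur that bears the trifluoromethyl group. That sulfur and its trifluoromethyl group keep their bonds as drawn. O5 holds an allyl chain, which runs from the methylene carbon C6 through C3 to the terminal carbon C1, with the double bond between C3 and C1.

Reading across the arrow, S2-C1 forms and O5-C6 breaks. C9-O5 rises to a double bond and S2-C9 drops to a single bond. In the chain, C6-C3 rises to a double bond and C3-C1 drops to a single bond. The chain ends up on sulfur, attached through the carbon at its other end. As drawn, from left to right, this step is a concerted [3,3] rearrangement of an O-allylic thiono compound to the S-allylic thiolo compound.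

Six atoms are involved, and I have four questions about them. How far apart are S2 and C1 when the top of the climb is reached, and how far has O5 moved from C6? Does one of the two bonds get ahead of the other? Do the electrons of the breaking bond pile up on oxygen? And how high is the climb?

Start with the geometry. The bond that breaks begins with an O5-C6 distance of 1.45 Å at the reactant end of the path, and the new bond ends with an S2-C1 distance of 1.84 Å at the product end of the path. Between those two ends, the calculation locates a saddle point with S2-C1 at 2.71 Å and O5-C6 at 1.90 Å at the transition state. There the six reacting atoms form a ring, and its shape is a chair.

To compare the two bonds, a measure of progress is needed, and by bond order is meant the Wiberg bond order in the IAO basis, by charge the IAO charge, at B3LYP-D3(BJ)/def2-SVP. At the saddle point the calculation has S2-C1 with a bond order of 0.24 at the transition state and O5-C6 with a bond order of 0.42. On the scale from reactant to product, S2-C1 stands at 24% of its change in bond order, and O5-C6 stands at 52% of its change in bond order. Along the path S2-C1 lags behind O5-C6. The same picture appears in the motion across the saddle point, which has a single imaginary frequency of 359i cm-1: O5-C6 makes up 78% of the stretching of the two forming and breaking bonds in the imaginary mode.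

As for the oxygen, O5 goes from a charge of -0.29 e on O5 at the reactant end of the path to a charge of -0.38 e on O5 at the transition state.

Where on the path does this point lie? The two forming and breaking bonds have made 38% of their change in bond order on average, and the transition state is early. Also, the path has a single stage.

Now for the energy. The setting, unless another is named: free energy (low modes after Grimme, 1 M), ωB97M-V/def2-TZVP//B3LYP-D3(BJ)/def2-SVP, the gas phase; a barrier is measured from the reactant at its lowest located minimum. For this rearrangement the calculation gives a barrier above the reactant at its lowest located minimum, in free energy (low modes after Grimme, 1 M) at ωB97M-V/def2-TZVP//B3LYP-D3(BJ)/def2-SVP in the gas phase that comes to 26.3 kcal/mol. The step ends with a reaction energy between the reactant and the product, each at its lowest located minimum, in free energy (low modes after Grimme, 1 M) at ωB97M-V/def2-TZVP//B3LYP-D3(BJ)/def2-SVP in the gas phase that comes to -15.6 kcal/mol.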